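What comes apart in this ring, and what does each of the two molecules on the right carry away from it?

Read the groups off the drawing: `O=[C:5]1[CH2:1]/[C:2](=C/Cc2ccccc2)[O:7]1>>O=[C:5]=[CH2:1].C(Cc1ccccc1)=[C:2]=[O:7]`. As drawn, from left to right, this step is a [2+2] cycloreversion of a 4-alkylidene beta-lactone to two ketenes.

The left side is one molecule, `O=[C:5]1[CH2:1]/[C:2](=C/Cc2ccccc2)[O:7]1`, and it holds one four-membered ring. C5 carries the carbonyl oxygen, and C1 is a methylene carbon with two hydrogens. C2 bears the alkylidene group: a double bond out of the ring to a carbon that has one hydrogen and a benzyl group. O7 is the ring oxygen, the bridge between C2 and C5.

Two bonds break, C1-C2 and C5-O7, and they are opposite edges of the ring. No pair of atoms that stands apart on the left is bonded on the right. The right side holds two molecules. One is ketene, `[CH2:1]=[C:5]=O`, built from C1 and C5 with the carbonyl oxygen and the two hydrogens. In it C1-C5 rises to a double bond, and C1 is the methylene end. The other is `[O:7]=[C:2]=CCc1ccccc1`, a ketene built from C2 and O7 with the alkylidene carbon and the benzyl group. In it O7-C2 rises to a double bond, and O7 is a terminal oxygen. C2 is the central carbon between two double bonds.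

Both reaction energies are differences between the separate, relaxed molecules of the two sides, product side less reactant side; the class is one in which one molecule becomes two; energies, geometries and harmonic frequencies alike come from B3LYP-D3(BJ)/def2-SVP, gas phase. This step's reaction energy: 29.6 kcal/mol in electronic energy, 24.3 kcal/mol with zero-point energy; the correction is -5.3 kcal/mol. Zero-point energy is what vibrations hold even at absolute zero; where one molecule splits, some of its vibrations turn into translation and rotation of the two parts, which takes from the product side's zero-point energy. Over all 8,144 computed steps in which one molecule becomes two, whatever their class, none larger than 24 non-hydrogen atoms, -3.8 kcal/mol is the median correction, and from -5.0 kcal/mol to -2.4 kcal/mol lie four in five; where no class is known, take 3.8 kcal/mol off the electronic reaction energy and keep a margin of 1.4 kcal/mol. For the 54 steps counted in this class alone the correction has a median of -4.9 kcal/mol and spans -5.3 kcal/mol to -4.5 kcal/mol in four cases of five; this step lies at the lower end of that range. On a further step of the class the estimate of the reaction energy with zero-point energy is its electronic reaction energy less 4.9 kcal/mol, give or take 0.4 kcal/mol (how far that range reaches from its median); the margins told here describe the correction's spread, not the reaction energy's accuracy. For this step the coarser estimate is 25.8 kcal/mol, the computed value 24.3 kcal/mol: 1.5 kcal/mol away, outside the coarser rule's margin of 1.4 kcal/mol. The class's rule, worked likewise: 29.6 kcal/mol less 4.9 kcal/mol gives 24.7 kcal/mol, 0.4 kcal/mol from the computed 24.3 kcal/mol, inside the class's margin of 0.4 kcal/mol; of the two the class's rule lands nearer.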